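`CO/[CH:6]=[CH:8]/[CH:9]=[CH2:3].CC(=O)OC[CH:1]=[O:2]>>CO[C@H:6]1[CH:8]=[CH:9][CH2:3][C@H:1](COC(C)=O)[O:2]1`

`[CH2:3]=[CH:9][CH:8]=[CH2:6].CC(=O)OC[CH:1]=[O:2]>>CC(=O)OC[C@H:1]1[CH2:3][CH:9]=[CH:8][CH2:6][O:2]1`

The two reactions shown share their class: either one, taken from left to right as drawn, is a hetero-Diels-Alder reaction of a diene with a heterodienophile.

Both members take the same aldehyde, with C1 and O2 as its carbon-oxygen double bond and an acetoxymethyl group on C1, and both end in a six-membered ring holding one oxygen. On the left-hand side of each reaction stand two separate molecules: that aldehyde and an open-chain diene, with the carbons C3, C9, C8 and C6 in a row. On the right-hand side stands one molecule, the ring O2, C6, C8, C9, C3, C1, and the acetoxymethyl group is still on C1. The right-hand side has two bonds that the left-hand side lacks: C3-C1 and C6-O2. No pair of atoms bonded on the left-hand side comes apart. C1-O2, C3-C9 and C8-C6 each drop to a single bond, and C9-C8 rises to a double bond. The one group changed sits on C6, itself an atom whose bonds change. In the methoxy member a methoxy group stands there: on the left-hand side on the end carbon of the diene, on the right-hand side on the ring carbon bonded to O2. In the hydrogen member a hydrogen takes its place on both sides, and C6 is a methylene carbon.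

Right-hand side less left-hand side, taken between the separate, relaxed molecules of the two sides: that is either member's reaction energy; lower means more negative or less positive, and a lower member is named only where the two differ by more than 1.0 kcal/mol; the four numbers rest on the structures optimised at B3LYP-D3(BJ)/def2-SVP; neither the kind of energy nor the medium changes: each number is an electronic reaction energy in the gas phase.

Taken at B3LYP/def2-SVP, the reaction energy is -24.0 kcal/mol in the methoxy member's case and -21.9 kcal/mol in the hydrogen member's; the methoxy member's reaction energy is the lower of the two, by 2.1 kcal/mol.

The methoxy member's reaction energy at B3LYP-D3(BJ)/def2-SVP amounts to -30.8 kcal/mol, the hydrogen member's to -28.8 kcal/mol; the methoxy member's reaction energy is the lower of the two, by 2.0 kcal/mol.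

Run the hydrogen member's reaction forwards and the methoxy member's backwards, on paper: the energy of that exchange is the hydrogen member's reaction energy less the methoxy member's.

As the level changes, the methoxy member's reaction energy shifts by -6.8 kcal/mol, the hydrogen member's by -6.9 kcal/mol; the difference was +2.1 kcal/mol and becomes +2.0 kcal/mol: a change of 0.1 kcal/mol.

Within the class (1,499 counted pairs from 1,358 reactions), one reaction energy shifts by 6.8 kcal/mol and a pair's difference by 0.4 kcal/mol (median sizes); in eight pairs out of ten the difference changes by 1.3 kcal/mol at most; 1,148 pairs can be ranked at B3LYP/def2-SVP, and at B3LYP-D3(BJ)/def2-SVP the ranking is unchanged in 1,013, reversed in 6 and lost, as too close, in 129; this pair was itself counted for the class.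

If a pair is a new one of this class, no correction is applied: the difference at B3LYP/def2-SVP is taken over at B3LYP-D3(BJ)/def2-SVP, and eight times out of ten that misses by 1.3 kcal/mol or less; the lower member stays the lower in 1,013 of 1,148 pairs that can be ranked; one reaction energy alone shifts by 6.8 kcal/mol in the median, at least double the 0.4 kcal/mol of a difference; agreement between the two settings is counted; the accuracy of either level is a separate matter.

This pair: a change of 0.1 kcal/mol in the difference, within the 1.3 kcal/mol that covers eight pairs in ten; the ranking is the same both times: the methoxy member lies lower at B3LYP/def2-SVP and at B3LYP-D3(BJ)/def2-SVP.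

How often such an estimate holds was counted on some computed cases of the class; for further cases it may hold less often.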